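The bonds to be made and broken are fixed by the labels in `C[NH:3][C:5](=[O:6])[CH:2]=[C:9](O)O>>C[NH:3][C:9](O)(O)[CH:2]=[C:5]=[O:6]`: N3-C9 forms and N3-C5 breaks. Steps of two public data sets, computed anew, with the same pattern of forming, breaking and order-changing bonds between the same elements make up its class. The reactant is an open-chain secondary amide with no formal charges. N3 carries a methyl group and one hydrogen, and it is bonded to the carbonyl carbon C5, which bears O6 through a double bond. The third substituent on C5 is C2, a carbon with one hydrogen. C2 is joined by a double bond to C9, and C9 bears two hydroxyl groups, so C9 carries two oxygens and no hydrogen. The one carbon outside the chain of C5, C2 and C9 is the methyl carbon on N3. C5 and C9 are both bonded to C2, so the methylamino group is handed from C5 to C9 across C2. In the same step, C9-C2 drops to a single bond and C5-C2 rises to a double bond. As drawn, the two hydroxyl groups stay on C9, the hydrogen stays on N3, and the hydrogen stays on C2. No atom enters or leaves, so reactant and product are isomers. At the saddle point, N3, C5, C2 and C9 form a four-membered ring, and O6 lies outside it. The product is an open-chain ketene: C5 now bears double bonds to C2 and O6, and C9 is a saturated carbon bearing the methylamino group, two hydroxyl groups and C2. Both barriers are electronic energies in the gas phase, counted from the minimum at the reactant end of the path, on geometries from B3LYP-D3(BJ)/def2-SVP. From M06-2X/def2-TZVP to ωB97M-V/def2-TZVP this step's barrier goes from 46.5 kcal/mol to 44.5 kcal/mol: by -2.0 kcal/mol. Of its class 181 steps are computed alike: for them that move has a median of -1.5 kcal/mol, and eight of ten lie between -2.2 kcal/mol and -0.9 kcal/mol: this step lies inside that span. What to allow for on a next step of this class computed alike: 0.7 kcal/mol around the barrier at M06-2X/def2-TZVP with the class's median added, as in eight of ten or more of these steps. This step's own sum, 45.0 kcal/mol, misses its barrier at ωB97M-V/def2-TZVP by 0.5 kcal/mol: within the allowance; taken as it is, the barrier at M06-2X/def2-TZVP misses that at ωB97M-V/def2-TZVP by 2.0 kcal/mol; this step is itself among the 181 steps counted.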